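What do the structures show before any energy is asked for? In `Fc1cccc(/[CH:9]=[CH:2]\[O:6][CH2:1][CH:5]=[CH2:4])c1` the oxygen O6 links an allyl group, C1 to C5 to C4, with a vinyl group, C2 and C9. C9 carries a phenyl ring that has a fluorine at its meta position. In `Fc1cccc([C@@H:9]([CH2:4][CH:5]=[CH2:1])[CH:2]=[O:6])c1` the same C9 is a saturated stereocentre next to an aldehyde group. C9-C4 forms and O6-C1 breaks. C2-O6 rises to a double bond, as does C1-C5, while C9-C2 drops to a single bond, as does C5-C4. At the transition state the reacting atoms form a ring of six atoms in a boat shape.

How high should this saddle point lie? The forecaster reasoned that a boat arrangement would cost extra energy over a chair through eclipsing and flagpole contacts. It thought that the aryl group on C9 would stabilise the bond-forming centre only slightly, and that the remote fluorine would change little. For the reaction energy the forecaster argued that gaining a strong carbonyl group should release energy, and it expected the lost conjugation between ring and alkene to take some of that release back.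

A barrier means nothing until its convention is fixed: the level is ωB97M-V/def2-TZVP//B3LYP-D3(BJ)/def2-SVP in the gas phase and the energies are given in electronic energy, unless something else is named; a barrier is counted from the reactant at its lowest located minimum. In that convention the saddle point has a barrier of 36.2 kcal/mol in electronic energy above the reactant at its lowest located minimum at ωB97M-V/def2-TZVP//B3LYP-D3(BJ)/def2-SVP in the gas phase. On the height of the climb, the blind forecast of 33.0 kcal/mol for the barrier in electronic energy above the reactant at its lowest located minimum at ωB97M-V/def2-TZVP//B3LYP-D3(BJ)/def2-SVP in the gas phase came out 3.2 kcal/mol too low. The two sides are separated by a reaction energy of -15.7 kcal/mol in electronic energy between the separate, relaxed molecules of the two sides at ωB97M-V/def2-TZVP//B3LYP-D3(BJ)/def2-SVP in the gas phase. The blind forecast of -17.0 kcal/mol for the reaction energy in electronic energy between the separate, relaxed molecules of the two sides at ωB97M-V/def2-TZVP//B3LYP-D3(BJ)/def2-SVP in the gas phase came out 1.3 kcal/mol too low, which counts as a hit.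

From where else can one count? Starting at the end of the path itself, the calculation finds a barrier of 32.4 kcal/mol in electronic energy above the minimum at the reactant end of the path at ωB97M-V/def2-TZVP//B3LYP-D3(BJ)/def2-SVP in the gas phase.

What does the choice of level do to the same geometries? Side by side, with the saddle point and the minima on both sides kept as optimised at B3LYP-D3(BJ)/def2-SVP, the barrier in electronic energy above the reactant at its lowest located minimum in the gas phase comes to 28.9 kcal/mol at B3LYP-D3(BJ)/def2-SVP, 27.3 kcal/mol at B3LYP-D3(BJ)/6-31G(d), 35.6 kcal/mol at ωB97X-D/def2-TZVP and 36.2 kcal/mol at ωB97M-V/def2-TZVP. For the other small basis, set against B3LYP-D3(BJ)/def2-SVP, B3LYP-D3(BJ)/6-31G(d)//B3LYP-D3(BJ)/def2-SVP lowers the barrier, counted from the reactant at its lowest located minimum, by 1.6 kcal/mol, both in electronic energy in the gas phase. For the range-separated functional, set against B3LYP-D3(BJ)/def2-SVP, ωB97X-D/def2-TZVP//B3LYP-D3(BJ)/def2-SVP raises the barrier, counted from the reactant at its lowest located minimum, by 6.8 kcal/mol, both in electronic energy in the gas phase.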